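Start with what is drawn. The diene `[CH2:3]=[CH:6]/[CH:2]=[CH:5]/OC` carries a methoxy group on C5, one end of its four-carbon chain, and the other end, C3, is a plain methylene. The partner `C[N:1]=[O:7]` has a methyl group on N1, which is doubly bonded to O7. In the product `CO[C@@H:5]1[CH:2]=[CH:6][CH2:3][O:7][N:1]1C` these atoms sit in a six-membered ring. C5-N1 forms and C3-O7 forms. C5-C2 drops to a single bond, C6-C3 drops to a single bond, C2-C6 rises to a double bond, and N1-O7 drops to a single bond. C5 ends up bonded to both the methoxy oxygen and N1.

The forecaster reasoned that the methoxy group makes the diene electron rich, so that its filled orbital should interact strongly with the empty orbital of the nitroso group. It reasoned that the weak pi bond between nitrogen and oxygen should make this partner very reactive. The forecaster thought that joining the methoxy-bearing carbon to nitrogen was the less suited orientation, and that this would add somewhat to the climb. For the reaction energy, the forecaster argued that two pi bonds would be traded for two sigma bonds at a clear profit. It expected extra stabilisation from nitrogen and oxygen sharing one carbon.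

A convention comes before any number: energies are given in electronic energy at ωB97M-V/def2-TZVP//B3LYP-D3(BJ)/def2-SVP in the gas phase, unless something else is named, and a barrier is counted from the separated molecules. For this exo approach the calculation finds a barrier of 21.3 kcal/mol in electronic energy above the separated molecules at ωB97M-V/def2-TZVP//B3LYP-D3(BJ)/def2-SVP in the gas phase. On the height of the climb, the blind forecast of 12.5 kcal/mol for the barrier in electronic energy above the separated molecules at ωB97M-V/def2-TZVP//B3LYP-D3(BJ)/def2-SVP in the gas phase was 8.8 kcal/mol too low. The ring closure comes with a reaction energy of -31.9 kcal/mol in electronic energy between the separate, relaxed molecules of the two sides at ωB97M-V/def2-TZVP//B3LYP-D3(BJ)/def2-SVP in the gas phase. The blind forecast of -29.0 kcal/mol for the reaction energy in electronic energy between the separate, relaxed molecules of the two sides at ωB97M-V/def2-TZVP//B3LYP-D3(BJ)/def2-SVP in the gas phase was 2.9 kcal/mol too high.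

The same saddle point carries other numbers once the method is changed on fixed geometries: the barrier in electronic energy above the separated molecules in the gas phase, always with the saddle point and the minima on both sides as optimised at B3LYP-D3(BJ)/def2-SVP, comes to 12.0 kcal/mol at B3LYP-D3(BJ)/def2-SVP, 18.4 kcal/mol at B3LYP/6-31G(d), 11.4 kcal/mol at B3LYP-D3(BJ)/6-31G(d), 17.6 kcal/mol at ωB97X-D/def2-SVP and 21.3 kcal/mol at ωB97M-V/def2-TZVP. Against the geometry's own method, going from B3LYP-D3(BJ)/def2-SVP to B3LYP/6-31G(d)//B3LYP-D3(BJ)/def2-SVP, in electronic energy in the gas phase, raises the barrier, counted from the separated molecules, by 6.3 kcal/mol. With the dispersion term kept, going from B3LYP-D3(BJ)/def2-SVP to B3LYP-D3(BJ)/6-31G(d)//B3LYP-D3(BJ)/def2-SVP, in electronic energy in the gas phase, moves the barrier, counted from the separated molecules, by 0.6 kcal/mol, which counts as about the same. Finally, going from B3LYP-D3(BJ)/def2-SVP to ωB97X-D/def2-SVP//B3LYP-D3(BJ)/def2-SVP, in electronic energy in the gas phase, raises the barrier, counted from the separated molecules, by 5.6 kcal/mol.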